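In `C/[N:4]=[CH:5]/[CH:9]=[CH:2]\[O:6][Si:8](C)(C)c1ccoc1>>C[N:4](/[CH:5]=[CH:9]\[CH:2]=[O:6])[Si:8](C)(C)c1ccoc1`, N4-Si8 has to be made and O6-Si8 has to be broken. As drawn, from left to right, this step is a 1,5-shift of a silyl group from oxygen to nitrogen. The reactant is an open chain with an imine at its nitrogen end and a silyl enol ether at its oxygen end. N4 carries a methyl group and is joined by a double bond to C5; a single bond links C5 to C9, a double bond links C9 to C2, and a single bond links C2 to O6. Each of C5, C9 and C2 bears one hydrogen. O6 is bonded to Si8, which also bears two methyl groups and a furan ring, a five-membered ring with one oxygen and two double bonds. The ring is attached through a carbon that has no bond to the ring oxygen. The product is an isomer of the reactant, an enamine with an aldehyde at the end of its chain. N4 now has three single bonds, to its methyl group, to C5 and to Si8, and O6 is the aldehyde oxygen on C2. N4-C5 drops to a single bond, and C5-C9 rises to a double bond. C9-C2 drops to a single bond, and C2-O6 rises to a double bond. The comparison is of electronic energies in the gas phase; each reaction energy is taken between the reactant and the product, each at its lowest located minimum; one set of geometries, optimised at B3LYP-D3(BJ)/def2-SVP, serves both levels. At M06-2X/def2-TZVP this step's reaction energy is 1.4 kcal/mol; at ωB97M-V/def2-TZVP it is 0.9 kcal/mol, a shift of -0.5 kcal/mol. Among the 66 steps counted for this class, the median shift is -1.4 kcal/mol and eight of ten fall between -2.1 kcal/mol and -0.7 kcal/mol; this step, one of those counted, lies over that span. With a further step of this class in hand, take 1.4 kcal/mol off the value at M06-2X/def2-TZVP, and the result estimates its reaction energy at ωB97M-V/def2-TZVP, allowing 0.7 kcal/mol (how far the span above reaches from its median); such a margin covers the move from one level to the other and says nothing of the error left at the second. On this step: 1.4 kcal/mol less 1.4 kcal/mol gives 0.0 kcal/mol; at ωB97M-V/def2-TZVP the calculation gives 0.9 kcal/mol, a gap of 0.9 kcal/mol, outside the margin.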